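On the carbon-carbon triple bond of `[CH:6]#[C:9]COC(C)(C)C`, the two reacting atoms carry different groups: C6 is the terminal carbon and bears one hydrogen, while C9 bears a methylene group. That methylene carbon is bonded to an ether oxygen, and the oxygen is bonded to the quaternary carbon of a tert-butyl group, so the oxygen stands two bonds away from C9 and the tert-butyl group three. The molecule is the tert-butyl ether of propargyl alcohol. Its partner, `[NH:5]=[NH:7]`, is diimide: N5 and N7 are joined by a double bond, and each nitrogen bears one hydrogen, H5 on N5 and H7 on N7. These two hydrogens are the only substituents of the nitrogen pair. The reaction transfers both of them from nitrogen to carbon, in one step as drawn: H5-N5 breaks and H5-C6 forms, and N7-H7 breaks and H7-C9 forms. In the same step, N5-N7 rises to a triple bond and C6-C9 drops to a double bond. The nitrogen atoms leave as dinitrogen, `[N:5]#[N:7]`, which holds no hydrogen. The organic product is `[CH2:6]=[CH:9]COC(C)(C)C`, the tert-butyl ether of allyl alcohol. In it, C6 is a methylene end that carries its original hydrogen and the former H5, and C9 carries the former H7 and the same methylene group that it bore in the starting ether. The ether oxygen and the tert-butyl group keep their places on that methylene group, and none of their bonds is among those that change. Counting atoms, the organic molecule gains two hydrogens and nothing else, one on each carbon of the former triple bond.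
This reaction's class has a card, which rests on 43 reactions of our own computing; each is, as drawn, a diimide reduction of an alkyne, and has a path that joins its two ends; all of them pair diimide in its cis form with ethyne or another terminal alkyne. At ωB97M-V/def2-TZVP//B3LYP-D3(BJ)/def2-SVP in the gas phase, all energies are electronic; a barrier counts from the separated molecules. Eight of ten barriers of the card lie between 2.1 kcal/mol and 3.9 kcal/mol; the median is 3.4 kcal/mol. As an estimate for a member left out, the median of the others has a mean absolute error of 0.6 kcal/mol; for 95% of the members it lies within two kcal/mol. For this reaction the estimate, the median of the other members, is 3.4 kcal/mol. The barrier from the calculation itself is 1.3 kcal/mol. This barrier lies under the lower end of the span in which eight of ten of the card's barriers lie. The estimate missed by 2.1 kcal/mol, too high; that is larger than the card's mean error of 0.6 kcal/mol. At the saddle point, for H5-C6 the card's middle eight tenths run from 1.67 Å to 1.75 Å, the card's estimate is 1.72 Å, the calculated length 1.67 Å; for H7-C9 the card's middle eight tenths run from 1.72 Å to 1.78 Å, the card's estimate is 1.75 Å, the calculated length 1.73 Å; for H5-N5 the card's middle eight tenths run from 1.11 Å to 1.13 Å, the card's estimate is 1.11 Å, the calculated length 1.13 Å; for N7-H7 the card's middle eight tenths run from 1.10 Å to 1.11 Å, the card's estimate is 1.11 Å, the calculated length 1.11 Å. As judged by how far its bonds have changed, the saddle point is early.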